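Notes to self on a blind forecast and how it compared with the calculation. What the forecaster could see: the two drawn molecules, the product, the bonds that change, and the level and medium of the calculation. What it could not see: any energy, any length, any bond order. For the naming, partner A is `CC(=O)[C:1]#[N+:3][O-:8]`, which bears C1, N3 and O8, and partner B is `C[C:9](C)=[CH:4]C=O`, which bears C4 and C9. The whole step reads `CC(=O)[C:1]#[N+:3][O-:8].C[C:9](C)=[CH:4]C=O>>CC(=O)[C:1]1=[N:3][O:8][C@H:4](C=O)[C:9]1(C)C`.

From the drawing alone: partner A has an acetyl group on C1, and C1, N3 and O8 stand in a row, with a formal plus on N3 and a formal minus on O8. Partner B has two methyl groups on C9, while C4 has one hydrogen and the aldehyde group. C1-C9 forms and O8-C4 forms, so a ring closes. The ring in the product has five members, C1, N3, O8, C4 and C9. In the product C9 has four carbon neighbours, C9-C4 drops to a single bond, and C1-N3 drops from a triple to a double bond.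

Now the forecast, in short. The forecaster pictured both new bonds forming in one kinetic step, with no intermediate. The forecaster reasoned that the acetyl group pulls electron density out of partner A, and that the aldehyde group does the same to partner B. Neither partner, it reasoned, could then give electrons well to the other. It also expected the two methyl groups on C9 to stand in the way of the incoming C1. The forecaster thought that bringing two free molecules into one would add an entropy cost on top. Out of these three points it expected a barrier above that of a plain, unhindered case of this kind of addition.

On the lengths, the forecaster argued that C1-C9 should stay back, since the methyl groups obstruct C9 and should shrink its orbital coefficient there. It therefore expected C1-C9 to be the longer of the two contacts at the saddle point. The forecaster judged C4 to be the more open carbon, and it expected O8-C4 to be the more advanced and the shorter contact. As for the place of the saddle point on the path, the forecaster reasoned that both bonds would still be away from their final lengths, but that the change of geometry needed at C9 should already have happened. It guessed a central transition state.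

Next, what the calculation has. The reacting atoms form a ring of five atoms at the saddle point, which has a single imaginary frequency of 361i cm-1. The optimised structure shows C1-C9 at 2.14 Å at the transition state. The forecast of 2.25 Å for C1-C9 came out 0.11 Å too long, which counts as a hit. The other contact stands as O8-C4 at 2.42 Å. For this oxygen-carbon contact, the forecast of 2.15 Å for O8-C4 came out 0.27 Å too short. The guess that C1-C9 would be the longer contact and O8-C4 the shorter does not hold. For reference, the finished ring has C1-C9 at 1.52 Å at the product end of the path and O8-C4 at 1.45 Å.

Before the bond orders, a word on terms: by bond order is meant the Wiberg bond order in the IAO basis, by charge the IAO charge, at B3LYP-D3(BJ)/def2-SVP. Between the two new bonds, the bond order of C1-C9 at the transition state, 0.33, is larger than that of O8-C4, 0.17. Inside the two partners I note a bond order of 1.99 for C1-N3 at the transition state, a bond order of 1.48 for C9-C4 and a bond order of 1.47 for N3-O8. Counted as progress, C1-C9 has made 35% of its change in bond order, and O8-C4 has made 19% of its change in bond order. The guess that O8-C4 would be the more advanced bond does not hold. On average the two forming bonds stand at 27% of their change in bond order. Where the saddle point lies on the path: the blind forecast that the transition state would be central does not hold: this is an early transition state.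

The motion through the saddle point is worth a line as well: of the stretching of the two forming bonds in the imaginary mode, C1-C9 makes up 69%. Further, along the path the bonds change in one stage.

The frontier orbitals of the separate partners go into the notes too: the gap from the HOMO of partner A to the LUMO of partner B at B3LYP-D3(BJ)/def2-SVP, 5.9 eV, is larger than the gap from the HOMO of partner B to the LUMO of partner A at B3LYP-D3(BJ)/def2-SVP, 4.5 eV.

Last the energies, with the convention up front: barriers are counted from the separated molecules; unless something else is named they are given in free energy (low modes after Grimme, 1 atm), in the gas phase, at ωB97M-V/def2-TZVP//B3LYP-D3(BJ)/def2-SVP. Across the whole step the calculation has a -30.5 kcal/mol reaction energy in free energy (low modes after Grimme, 1 atm) between the separate, relaxed molecules of the two sides at ωB97M-V/def2-TZVP//B3LYP-D3(BJ)/def2-SVP in the gas phase. The climb to the saddle point comes out as a 27.9 kcal/mol barrier in free energy (low modes after Grimme, 1 atm) above the separated molecules at ωB97M-V/def2-TZVP//B3LYP-D3(BJ)/def2-SVP in the gas phase. The blind forecast of 30.0 kcal/mol for the barrier in free energy (low modes after Grimme, 1 atm) above the separated molecules at ωB97M-V/def2-TZVP//B3LYP-D3(BJ)/def2-SVP in the gas phase came out 2.1 kcal/mol too high.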